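`CC(=O)N[c:7]1nc[cH:6][n:3][n:2]1.Clc1ccc([C:5]#[CH:8])cc1`

Notes to self on this step. C7-C5 and C6-C8 have to be made, and C7-N2 and N3-C6 have to be broken, in `CC(=O)N[c:7]1nc[cH:6][n:3][n:2]1.Clc1ccc([C:5]#[CH:8])cc1>>CC(=O)N[c:7]1nc[cH:6][cH:8][c:5]1-c1ccc(Cl)cc1.[N:3]#[N:2]`.

Reading the drawing: the six-membered ring of the left partner holds C7, C6, N2 and N3, plus one further ring nitrogen and one further ring carbon. N2 and N3 are directly bonded to each other. C7 is bonded to N2 and to that further nitrogen, and it carries the acetylamino group. C6 carries a hydrogen and is bonded to N3. The other partner is a terminal alkyne: C8 carries the hydrogen, and C5 carries the para-chlorophenyl ring. On the right of the arrow, C7, C5, C8 and C6 all stand in a new six-membered ring with one nitrogen, and N2 and N3 leave as dinitrogen. C7 and C5 are bonded there, so the acetylamino group and the chlorophenyl ring stand on neighbouring ring atoms.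

The step drawn here, read from left to right, is a Diels-Alder reaction of a triazine or pyridazine with an alkyne in which dinitrogen leaves in the same kinetic step. From the saddle point the path followed at this level leads down to the aromatic ring and dinitrogen and passes the bicyclic adduct's geometry without stopping at a minimum.

Things to chase along the path: where the transition state lies, how high it stands, and which bonds change in what order.

Here the level is B3LYP-D3(BJ)/def2-SVP in the gas phase, energies are told in electronic energy and a barrier is measured from the complex of the two partners, save where something else is named. Bond orders are Wiberg bond orders in the IAO basis and charges are IAO charges.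

Watch C6-C8 and C7-C5 in the computed path, with the two ring bonds C7-N2 and N3-C6 beside them: 2% into the stretch of the path in which the bonds change, the electronic energy at B3LYP-D3(BJ)/def2-SVP in the gas phase stands at 17.3 kcal/mol above the complex of the two partners; C7-C5 is 2.79 Å long (bond order 0.05), C6-C8 is 2.25 Å long (0.16), C7-N2 is 1.36 Å long (1.30), N3-C6 is 1.35 Å long (1.37).

Where does the transition state lie? The transition state comes at 16% of the stretch of the path in which the bonds change. The computed climb to that saddle point comes to a 25.6 kcal/mol barrier above the complex of the two partners, in electronic energy at B3LYP-D3(BJ)/def2-SVP in the gas phase. Beside it stands a 31.8 kcal/mol barrier above the complex of the two partners, in electronic energy at ωB97M-V/def2-TZVP//B3LYP-D3(BJ)/def2-SVP in the gas phase.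

How far have the bonds moved at that saddle point? The four forming and breaking bonds have made 20% of their change in bond order at the transition state, on average: by that measure (under 40% early, over 60% late) it is early; where it lies on the way, in per cent of the stretch, is another measure. Which of the two new bonds has come further there? At the transition state, C7-C5 is less advanced than C6-C8. And C7-N2, set beside C6-C8? At the transition state, C7-N2 is less advanced than C6-C8. The path runs in two stages through a single transition state, with no minimum between them.

Now C6-C8 and N3-C6 once more, in the calculation: 25% into the stretch of the path in which the bonds change, the electronic energy at B3LYP-D3(BJ)/def2-SVP in the gas phase stands at 23.5 kcal/mol above the complex of the two partners; C7-C5 is 2.47 Å long (bond order 0.25), C6-C8 is 1.64 Å long (0.79), C7-N2 is 1.40 Å long (1.15), N3-C6 is 1.46 Å long (1.03). The point at 25% of that stretch is not the path's end: its energy stands 111.3 kcal/mol above the minimum at the product end of the path. The calculation puts the step at a reaction energy of -87.8 kcal/mol between the minima at the two ends of the path, in electronic energy at B3LYP-D3(BJ)/def2-SVP in the gas phase.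

Do the bonds change together or one after the other? Along the path C6-C8 changes before C7-C5, and along the path C6-C8 changes before N3-C6. What of C7-N2, set beside C7-C5? Along the path C7-N2 lags behind C7-C5. How far along the stretch does each new bond reach the midpoint of its change? C6-C8 has made half of its change by 21% of the stretch of the path in which the bonds change, and C7-C5 has made half of its change by 44% of that stretch. And the two ring bonds that break? Along the path N3-C6 and C7-N2 change together. In the calculation, N3-C6 has made half of its change by 70% of the stretch of the path in which the bonds change, and C7-N2 has made half of its change by 72% of that stretch.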